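Which bonds have to be made and which have to be broken? The labels on the reaction name them: `Brc1ccc([C:1]2=[CH:4][CH2:6]O[CH2:8]2)cc1>>Brc1ccc(-[c:1]2[cH:4][cH:6]o[cH:8]2)cc1.[H][H]`.

As drawn, from left to right, this step is a loss of dihydrogen from a five-membered ring (a 1,4-elimination across the ring).

What is the reactant? It is `Brc1ccc([C:1]2=[CH:4][CH2:6]O[CH2:8]2)cc1`, a dihydrofuran that carries a para-bromophenyl group. Its oxygen-containing ring holds five atoms, four carbons and one oxygen. Going round that ring by the labels, C1 is double-bonded to C4, C4 is singly bonded to C6, C6 is bonded to the ring oxygen, the ring oxygen is bonded to C8, and C8 closes the ring by its single bond to C1.

Which hydrogens leave? H6 stands on C6 and H8 stands on C8. Each of these two carbons is a methylene carbon, and each keeps its other hydrogen. H6-C6 breaks and C8-H8 breaks, so two bonds break. H6-H8 forms, and it is the one new bond of the step.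

What happens to the bonds between the ring carbons? No ring atom is lost, and the ring oxygen stays bonded to C8 and to C6. Three carbon-carbon bonds change their order. C6-C4 rises to a double bond in the product as written with localised bonds. C1-C8 rises to a double bond in the same way. C4-C1, the one double bond of the reactant ring, drops to a single bond.

What stands on and next to the reacting atoms? C1 bears the para-bromophenyl group, and the bromine stays on that group. C1 has no hydrogen. C4 bears one hydrogen and no other group. C8 and C6 are both bonded to the ring oxygen. C8 has C1 as its carbon neighbour, so one of the two departing hydrogens leaves from the carbon next to the aryl-bearing carbon. C6 has C4 as its carbon neighbour, so the other leaves from the carbon next to the ring's one hydrogen-bearing alkene carbon.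

What comes out at the far end? The organic product is `Brc1ccc(-[c:1]2[cH:4][cH:6]o[cH:8]2)cc1`, a furan with the para-bromophenyl group still on C1, and C8, C4 and C6 each bearing one hydrogen. Beside it stands `[H][H]`, the dihydrogen made from H6 and H8.

Counted from the minimum at the reactant end of the path, the energies are electronic, at B3LYP-D3(BJ)/def2-SVP in the gas phase; how far a bond has come is measured by the share made of its change in Wiberg bond order from end to end of the path.

The barrier comes to 51.4 kcal/mol, the reaction energy to +12.7 kcal/mol.

The saddle point has H6-H8 at 1.06 Å (bond order 0.42), H6-C6 at 1.52 Å (bond order 0.45) and C8-H8 at 1.50 Å (bond order 0.47).

On the mean the three forming and breaking bonds have come 48% of their way at the saddle point; the 128 steps of its class computed alike show a median of 47%, eight of ten between 45% and 55%: this step lies inside that span.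

Halved at the median of their reaction energies, +10.1 kcal/mol, these steps show a median of 45% at the saddle points of the less uphill half and of 48% in the other half: in this class the bonds have come less far at the saddle points of the less uphill steps; this step is of the more uphill half.

The 87 classes computed alike, cut in three by their median reaction energies: in the most downhill third (-107.9 kcal/mol to -31.5 kcal/mol) the classes' saddle points lie at a median of 27%, in the middle third at 39%, in the third at the uphill end (-9.5 kcal/mol to +39.7 kcal/mol) at 51%; this step's class, at +10.1 kcal/mol, is of the last third; for related steps textbooks know this direction, the more downhill the earlier the saddle point, as the Hammond postulate.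

Eight of ten or more of the steps of this step's class keep within 8 points of its median; allow for as much on a next step of the class; less far the less uphill that next step is.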